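On seeing `O=c1c(/[CH:5]=[N:1]/c2ccc(F)cc2)coc2ccc(F)cc12.C/[CH:9]=[CH:8]/[N:11]1CCC[C@H]1[C:4](=O)[OH:3]>>C[C@@H:9]([C@@H:5](c1coc2ccc(F)cc2c1=O)[NH:1]c1ccc(F)cc1)/[CH:8]=[N+:11]1\CCC[C@H]1[C:4](=O)[O-:3]`, the forecaster thought of one compact cyclic event. The source is the neural network potential OrbMol v2.

Read left to right, it is an addition of a proline enamine to an imine.

In the substrate, C5 carries the fused ring system and is doubly bonded to N1, which bears a fluorophenyl group. In the propanal proline enamine, C9 carries a methyl group and is doubly bonded to C8, and C8 is joined to N11. The acid group, with C4 and O3, stands on the ring carbon next to N11, and H3 sits on O3. Between the two sides of the drawing, C5-C9 forms, N1-H3 forms and H3-O3 breaks, while C8-C9 and C5-N1 each drop to a single bond and N11-C8 rises to a double bond. The product carries a formal positive charge on N11 and a formal negative charge on O3.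

The forecaster reasoned that C9 would attack C5 and that the acid would hand H3 to N1. It reasoned that the ring system on C5 would activate the imine carbon. The forecaster judged that the fluoroaryl group on N1 would add a mild further pull. The enamine was thought to be a strong donor. The forecaster argued that contact between the acid and N1 in the reactants should relieve charge separation. Against this, the forecaster assumed that the enamine would give up conjugation and that the reacting partners would need organising. The forecaster concluded that the favourable features should keep the barrier down.

For the proton, the forecaster reasoned that N1 would become much more basic as C5-C9 formed. It thought that N1 would draw H3 away from O3. The forecaster expected carbon-carbon bond formation to lead and the proton to follow. H3-O3 should then be clearly stretched beyond a normal hydroxyl length. N1-H3 should be a short, strong contact, with H3 nearer O3.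

For the energies, gas-phase electronic energy is meant, and barriers count from the complex of the two partners, where nothing else is named.

The calculation finds a barrier that comes to 15.8 kcal/mol. Only one starting conformer was followed. The energy of the saddle point was lowered by three tenths of a kcal/mol, a correction fitted to DFT for this class.

The blind forecast of 10.0 kcal/mol for the barrier came out 5.8 kcal/mol too low.

The step as a whole carries a reaction energy that comes to -2.4 kcal/mol between the minima at the two ends of the path.

Turning to the geometry, the new carbon-carbon bond shows a C5-C9 distance of 2.29 Å at the transition state, set against a C5-C9 distance of 1.58 Å at the product end of the path.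

GFN2-xTB supplied the Wiberg bond orders.

The saddle point carries C5-C9 with a bond order of 0.27 at the transition state. The enamine's double bond and its neighbour appear as C8-C9 with a bond order of 1.45 and N11-C8 with a bond order of 1.37. On the imine side there is C5-N1 with a bond order of 1.37, and the acid group has O3-C4 with a bond order of 1.40.

The proton comes next. On the oxygen side the calculation sets an H3-O3 distance of 0.99 Å at the reactant end of the path beside an H3-O3 distance of 1.68 Å at the transition state.

The forecast of 1.12 Å for H3-O3 came out 0.56 Å too short.

The bond to oxygen appears with H3-O3 with a bond order of 0.08, and the bond to nitrogen with N1-H3 with a bond order of 0.82. The proton transfer is thus well ahead at the transition state, so the guess that carbon-carbon bond formation would lead did not hold. On the nitrogen side the optimised structures give an N1-H3 distance of 1.02 Å at the product end of the path and an N1-H3 distance of 1.04 Å at the transition state.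

The forecast of 1.45 Å for N1-H3 came out 0.41 Å too long. The potential stands in for ωB97M-V/def2-TZVPD.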